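A: Start at the reactant end of the path, with the structures as drawn: `CCC[C:4]#[N+:2][CH-:1][C:6]1=[C:5]([CH3:7])CCC1>>CCC/[CH:4]=[N:2]/[CH:1]=[C:6]1/CCC[C:5]1=[CH2:7]`.

B: Walk me through the left side by its labels.

A: C4 is the nitrile carbon. It carries a propyl chain and is triple-bonded to N2, which bears the positive charge. N2 is joined to C1, which bears the negative charge. C1 is joined to C6, a member of a five-membered ring, and C6 is double-bonded to C5, the neighbouring ring atom. C5 carries the methyl group, with C7 as its carbon and H7 as the hydrogen that moves.

B: And what kind of step is this?

A: The step drawn here, read from left to right, is a [1,6] shift of hydrogen from a methyl group, cis to the dipole on the far carbon of the vinyl group, to the nitrile carbon of a C-vinyl nitrile ylide, giving a 2-azatriene.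

B: Which bonds must change to reach the right side?

A: H7-C7 breaks and H7-C4 forms. In the same step C7-C5 rises to a double bond, C6-C1 rises to a double bond, N2-C4 drops to a double bond, and C5-C6 drops to a single bond. On the right side, C7 is a methylene end on C5, and C4 carries the former H7.

B: Then let us follow H7 along the path. What conventions do we use?

A: What follows is electronic energy at B3LYP-D3(BJ)/def2-SVP in the gas phase, with each barrier counted from the minimum at the reactant end of the path, wherever nothing else is named. By bond order is meant the Wiberg bond order in the IAO basis, by charge the IAO charge.

B: How far does H7 stand from C4 and from C7 around the middle of the stretch in which the bonds change?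

A: Look at H7 between C7 and C4: 51% of the way along the stretch of the path in which the bonds change, the electronic energy at B3LYP-D3(BJ)/def2-SVP in the gas phase lies 11.0 kcal/mol above the minimum at the reactant end of the path; H7-C4 measures 1.57 Å (bond order 0.23), H7-C7 measures 1.18 Å (0.70).

B: Where does the transition state lie?

A: The transition state comes at 60% of the stretch of the path in which the bonds change.

B: And how do H7-C4 and H7-C7 stand there?

A: Again take H7: 60% of the way along the stretch of the path in which the bonds change, the electronic energy at B3LYP-D3(BJ)/def2-SVP in the gas phase lies 12.6 kcal/mol above the minimum at the reactant end of the path; H7-C4 measures 1.39 Å (bond order 0.42), H7-C7 measures 1.33 Å (0.50).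

B: How high is the barrier?

A: The calculation gives a 12.6 kcal/mol barrier at B3LYP-D3(BJ)/def2-SVP in the gas phase, in electronic energy, above the minimum at the reactant end of the path. Beside it stands a 15.3 kcal/mol barrier at ωB97M-V/def2-TZVP//B3LYP-D3(BJ)/def2-SVP in the gas phase, in electronic energy, above the minimum at the reactant end of the path.

B: Is the transition state early, central or late?

A: Early or late is judged here by the bond orders: on average the two forming and breaking bonds have come 46% of their way at the transition state (early under 40%, late over 60%), which makes it central; the place on the way, in per cent of the stretch, is a second measure.

B: What do H7-C4 and H7-C7 show beyond the transition state?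

A: Look once more at H7: 73% of the way along the stretch of the path in which the bonds change, the electronic energy at B3LYP-D3(BJ)/def2-SVP in the gas phase lies 7.5 kcal/mol above the minimum at the reactant end of the path; H7-C4 measures 1.16 Å (bond order 0.73), H7-C7 measures 1.62 Å (0.20). At 73% of that stretch the path is not yet at its end: the energy there lies 24.2 kcal/mol above the minimum at the product end of the path. In the calculation the step has a reaction energy of -16.7 kcal/mol at B3LYP-D3(BJ)/def2-SVP in the gas phase, in electronic energy, between the minima at the two ends of the path.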